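Which bonds have to go? I look at `C[Si](C)(C)O[C:6]1=[CH:4][CH2:5][S:8](=O)(=O)[C@@H:3]1C>>C[Si](C)(C)O/[C:6](=[CH:3]/C)[CH:4]=[CH2:5].O=[S:8]=O` and name them: C3-S8 and C5-S8 break. The drawing marks no new bond between atoms that were apart. S8 is bonded to C3 and C5 in a five-membered ring, which also holds C6 and C4. C3 carries a methyl group. C6 carries the oxygen of the trimethylsilyl ether. S8 leaves with its two oxygens as sulfur dioxide. Now I check the carbon chain that remains. C3-C6 rises to a double bond. C4-C5 rises to a double bond. C6-C4 drops to a single bond. That settles the drawing.

The step drawn here, read from left to right, is a cheletropic loss of sulfur dioxide from a 3-sulfolene to a diene.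

I fix the geometries now. The saddle point and the minima on both sides were optimised at B3LYP-D3(BJ)/def2-SVP. Every other level here is a single point on those structures. I write down what is open. How high is the barrier at the geometry's own level? What does each other level do to that number? What does the reaction energy come to, level by level?

Energies are given in electronic energy at B3LYP-D3(BJ)/def2-SVP in the gas phase, unless something else is named, and a barrier is counted from the reactant at its lowest located minimum.

I take the shifts now, and I start with the dispersion term. At B3LYP-D3(BJ)/def2-SVP, in electronic energy, the D3(BJ) dispersion term moves the barrier, counted from the reactant at its lowest located minimum, by 1.0 kcal/mol, which counts as about the same. I move to another functional and take its two basis sets in turn. Going from B3LYP-D3(BJ)/def2-SVP to M06-2X/6-311+G(d,p)//B3LYP-D3(BJ)/def2-SVP, in electronic energy in the gas phase, raises the barrier, counted from the reactant at its lowest located minimum, by 9.7 kcal/mol. Now the second basis set of that functional. Going from B3LYP-D3(BJ)/def2-SVP to M06-2X/def2-TZVP//B3LYP-D3(BJ)/def2-SVP, in electronic energy in the gas phase, raises the barrier, counted from the reactant at its lowest located minimum, by 14.1 kcal/mol. One functional remains. Going from B3LYP-D3(BJ)/def2-SVP to PBE0-D3(BJ)/def2-TZVP//B3LYP-D3(BJ)/def2-SVP, in electronic energy in the gas phase, raises the barrier, counted from the reactant at its lowest located minimum, by 14.1 kcal/mol.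

With the shifts written down, I turn to the barriers themselves, in the same order of levels. With the saddle point and the minima on both sides kept as optimised at B3LYP-D3(BJ)/def2-SVP, the barrier in electronic energy above the reactant at its lowest located minimum in the gas phase comes to 18.8 kcal/mol at B3LYP-D3(BJ)/def2-SVP, 19.7 kcal/mol at B3LYP/def2-SVP, 28.4 kcal/mol at M06-2X/6-311+G(d,p), 32.8 kcal/mol at M06-2X/def2-TZVP and 32.9 kcal/mol at PBE0-D3(BJ)/def2-TZVP.

What does the step cost from end to end? I keep the same order. The calculation gives a reaction energy in electronic energy between the separate, relaxed molecules of the two sides at B3LYP-D3(BJ)/def2-SVP in the gas phase that comes to 10.8 kcal/mol. Beside it I place a reaction energy in electronic energy between the separate, relaxed molecules of the two sides at B3LYP/def2-SVP//B3LYP-D3(BJ)/def2-SVP in the gas phase that comes to 2.5 kcal/mol. Then I write down a reaction energy in electronic energy between the separate, relaxed molecules of the two sides at M06-2X/6-311+G(d,p)//B3LYP-D3(BJ)/def2-SVP in the gas phase that comes to 15.5 kcal/mol. Next comes a reaction energy in electronic energy between the separate, relaxed molecules of the two sides at M06-2X/def2-TZVP//B3LYP-D3(BJ)/def2-SVP in the gas phase that comes to 17.8 kcal/mol. The final entry is a reaction energy in electronic energy between the separate, relaxed molecules of the two sides at PBE0-D3(BJ)/def2-TZVP//B3LYP-D3(BJ)/def2-SVP in the gas phase that comes to 26.0 kcal/mol.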